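Faced with `Cc1ccc(NC(=O)CCC[N@@H+:3](CC(=O)Nc2c(C)cccc2C)[C@:2](Oc2ccccc2)(OC(C)(C)C)[O-:1])c(C)c1.c1[nH:4][c:7](ccc1)=[O:11]>>c1(C)cccc(C)c1NC(=O)C[N:3]([C@@:2](OC(C)(C)C)(Oc1ccccc1)[OH:1])CCCC(Nc1c(cc(C)cc1)C)=O.c1cc[n:4][c:7]([OH:11])c1`, the forecaster thought first of the charges. The step is a proton relay via 2-pyridone that turns a zwitterionic tetrahedral adduct into the neutral form. The substrate carries a formal plus charge on N3, which bears H3, and a formal minus charge on O1, which sits on C2 beside the phenoxy and tert-butoxy groups. The pyridone bears H4 on N4 and has O11 on C7. In the products N3 is neutral, O1 bears the former H4 and O11 bears the former H3. Two bonds to hydrogen break, and two form.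

What has to be known here? The height of the barrier, and where H4 and H3 sit at the transition state. The forecaster reasoned that a charge-separated substrate should be very unstable in the gas phase. It mistakenly judged that O1 in the gas phase would be a far stronger base than the pyridone nitrogen anion; as part of a net-neutral zwitterion, O1 is in fact the weaker base. On the forecaster's premise, the phenoxy and tert-butoxy groups should weaken the basicity of O1 only somewhat. Moving H3 to O11 first would leave a protonated pyridone beside an intact alkoxide, which the forecaster judged poor. Moving H4 to O1 first would give a pyridonate-like ring facing the ammonium group, and the forecaster judged that much better. The forecaster concluded that H4 should lie almost fully on O1 at the transition state, close to a normal hydroxyl distance. H3 should have left N3 only partly, with H3-O11 stretched. The barrier would then be the cost of pushing the ammonium proton across to the developing pyridonate oxygen.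

How high is that barrier?

The source of both geometries and energies is OrbMol v2, a neural network potential. Gas-phase electronic energy is meant, measured from the minimum on the reactant side; at the start of the path the molecules form one complex. Across the step the calculation gives a reaction energy of 0.7 kcal/mol from start to end of the path, with the products together as one complex. The climb itself shows a barrier that comes to 7.9 kcal/mol. The blind guess of 3.0 kcal/mol for the barrier came out 4.9 kcal/mol too low. The barrier starts from a single conformer and arrangement of the partners, and a lower one is not ruled out.

What about the bonds? A definition comes in here: the bond orders are of Wiberg's kind, from GFN2-xTB. The reactant geometry has N4-H4 of length 1.04 Å at the reactant end, alongside N3-H3 measuring 1.04 Å in the path's first minimum. The transition state has C2-O1 with a bond order of 1.13 at the saddle and O11-C7 with a bond order of 1.29.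

Now H4. What does the finished hydroxyl on C2 look like? The optimised product has O1-H4 measuring 1.00 Å at the product end. And where is H4 at the saddle? The structure there has N4-H4 with a bond order of 0.54 in the transition state and O1-H4 with a bond order of 0.33. In distances it shows N4-H4 measuring 1.19 Å at the saddle point and O1-H4 measuring 1.30 Å at the saddle. The guess of 1.08 Å for O1-H4 proved 0.22 Å too short.

That leaves H3. What is the reference for the new bond to O11? The product has H3-O11 measuring 0.99 Å at the product end of the path. And how do the two partners of H3 stand at the saddle point? The bonding there comes to N3-H3 with a bond order of 0.30 in the transition state and H3-O11 with a bond order of 0.56. The geometry has an N3-H3 separation of 1.40 Å at the saddle point and H3-O11 measuring 1.13 Å at the saddle. The guess of 1.32 Å for H3-O11 was 0.19 Å too long. The potential imitates ωB97M-V in def2-TZVPD. To match DFT on similar steps, the energy of the saddle point was lowered by three tenths of a kcal/mol. The electronic energies include no zero-point energy, while a hydrogen moves in this step. The drawing leaves out a hydrogen bond from a hydrogen on nitrogen of the substrate to O1, present at the start.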